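Two bonds have to be made in `CC(C)/[CH:6]=[S+:2]/[O-:8].CO[C:3](C)=[CH2:4]>>CO[C@:3]1(C)[O:8][S:2][C@H:6](C(C)C)[CH2:4]1`: C6-C4 and O8-C3. As drawn, no bond breaks outright, but C6-S2 drops to a single bond, and C4-C3 drops to a single bond as well. As drawn, from left to right, this step is a 1,3-dipolar cycloaddition of a sulfine (a thiocarbonyl oxide) to an alkene. This sulfine has two forms, and this step starts from the one with the larger group on carbon across from the oxygen; its barrier and reaction energy count from that form alone.

Who brings what? Partner A is `CC(C)/[CH:6]=[S+:2]/[O-:8]`, which bears S2, C6 and O8, and partner B is `[CH2:4]=[C:3](C)OC`, which bears C3 and C4. Now read the groups on the reacting atoms. C6 carries an isopropyl group and one hydrogen. C3 carries a methoxy group and a methyl group, and C4 is a plain methylene end. Close the two new bonds and you have a ring of five atoms, running C3, O8, S2, C6, C4 and back to C3. What do you need to ask now? Do the two new bonds form in step, or does one run ahead? And which partner gives electrons to the other?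

Go to the transition state, where the reacting atoms form a ring of five atoms, exo with the methyl group as reference. How long are the new bonds there? The saddle point shows lengths of 2.10 Å for C6-C4 and 2.60 Å for O8-C3 at the transition state, and the finished ring has C6-C4 at 1.54 Å at the product end of the path and O8-C3 at 1.42 Å. For the bonds themselves, by bond order is meant the Wiberg bond order in the IAO basis, by charge the IAO charge, at B3LYP-D3(BJ)/def2-SVP. How far has each one come? C6-C4 stands at 44% of its change in bond order at the transition state, and O8-C3 stands at 17% of its change in bond order. In sequence, along the path C6-C4 changes before O8-C3. The two drawn double bonds sit at a bond order of 1.28 for C6-S2 at the transition state and a bond order of 1.43 for C4-C3. Where does the saddle point lie between the two ends? This is an early transition state, and on average the two forming bonds stand at 30% of their change in bond order at the transition state. Is there an intermediate on the way? The path runs in one stage, with a synchronicity of 0.55 at the transition state.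

Now the electrons. Which way do they go? Partner B has given up 0.23 e of charge at the transition state, and partner A has taken up 0.23 e of charge at the transition state. Look at the frontier orbitals of the two partners: the gap from the HOMO of partner B to the LUMO of partner A at B3LYP-D3(BJ)/def2-SVP, 4.1 eV, is smaller than the gap from the HOMO of partner A to the LUMO of partner B at B3LYP-D3(BJ)/def2-SVP, 7.5 eV.

How high is the climb, then? For the energies, the setting, unless another is named: free energy (low modes after Grimme, 1 atm), ωB97M-V/def2-TZVP//B3LYP-D3(BJ)/def2-SVP, the gas phase, with a barrier measured from the complex of the two partners. The calculation gives a 19.1 kcal/mol barrier in free energy (low modes after Grimme, 1 atm) above the complex of the two partners at ωB97M-V/def2-TZVP//B3LYP-D3(BJ)/def2-SVP in the gas phase. And where does the step end? It ends with a -30.9 kcal/mol reaction energy in free energy (low modes after Grimme, 1 atm) between the minima at the two ends of the path at ωB97M-V/def2-TZVP//B3LYP-D3(BJ)/def2-SVP in the gas phase.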